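`C[Si:8](C)(C)[C@H:5]1[CH:3]=[CH:1][CH:7]=[C:6]1c1ccco1>>C[Si:8](C)(C)[C@@H:3]1[CH:5]=[C:6](c2ccco2)[CH:7]=[CH:1]1`

`C[Si:8](C)(C)[C@@H:5]1[CH:3]=[CH:1][CH:7]=[C:6]1F>>C[Si:8](C)(C)[C@H:3]1[CH:5]=[C:6](F)[CH:7]=[CH:1]1`

The two reactions drawn here belong to one class: read from left to right, each is a [1,5]-sigmatropic shift of a silyl group around a cyclopentadiene ring.

The two structures differ in the group on C6 alone: a 2-furyl ring in the 2-furyl member, a fluorine atom in the fluoro member. Each reactant is a cyclopentadiene, a five-membered carbon ring with two double bonds, and its one saturated ring carbon carries a hydrogen and a trimethylsilyl group. By the labels, that carbon is C5, the silicon is Si8, and the ring runs C5, C3, C1, C7, C6 and back to C5, with double bonds at C3-C1 and C7-C6. In both reactions the silyl group ends up on C3, the other ring neighbour of C5: Si8-C3 forms and Si8-C5 breaks. In the same step C5-C6 rises to a double bond and C1-C7 rises to a double bond, while C3-C1 drops to a single bond and C7-C6 drops to a single bond. The changed group sits on C6, directly next to C5, the atom that gives up the silicon. Each product is again a cyclopentadiene, now with C3 as its saturated carbon, and the 2-furyl ring or the fluorine stays on C6, which is no longer bonded to the carbon carrying silicon.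

Every barrier below is computed at B3LYP-D3(BJ)/def2-SVP in the gas phase; a gap is called only where it is larger than 1.0 kcal/mol; either member's barrier starts from the reactant at its lowest located minimum; both kinds of energy rest on the geometries computed at B3LYP-D3(BJ)/def2-SVP, and the harmonic frequencies are computed there too; the free energies are for 298.15 K, each molecule taken as an ideal gas at 1 atm.

The barriers in electronic energy are 15.4 kcal/mol for the 2-furyl member and 16.8 kcal/mol for the fluoro member; the 2-furyl member's is the lower by 1.4 kcal/mol.

For the 2-furyl member the barrier in free energy is 16.0 kcal/mol, for the fluoro member it is 17.5 kcal/mol: the two lie 1.5 kcal/mol apart, and the 2-furyl member has the lower barrier.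

Between electronic energy and free energy the two barriers move by +0.6 kcal/mol (the 2-furyl member) and +0.7 kcal/mol (the fluoro member); the gap between the two, counted as the fluoro member's barrier less the 2-furyl member's, changes from +1.4 kcal/mol to +1.5 kcal/mol, by 0.1 kcal/mol.

Over 132 counted pairs, made of 107 reactions of this class, the sizes of the moves have these medians: 0.5 kcal/mol for a barrier, 0.3 kcal/mol for a gap; for eight of ten gaps the move is 0.6 kcal/mol or less; the order that is called in electronic energy, in 98 pairs, stands in free energy in 93, is turned round in none and is too close to call in 5; the count takes in this pair too.

Turning to a further pair of the class, the gap in free energy is usually found within 0.6 kcal/mol of the gap in electronic energy; the barriers themselves move somewhat further: 0.5 kcal/mol in the median against 0.3 kcal/mol, less than twice as far; how true the harmonic treatment is lies outside these numbers.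

For this pair the gap's move is 0.1 kcal/mol: within the 0.6 kcal/mol that covers eight cases of ten; the order of the two holds, with the 2-furyl member the lower in electronic energy as in free energy.

How often such an estimate holds was counted on some computed cases of the class; for further cases it may hold less often.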